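`C=CC[N+:2](=[CH2:1])[O-:3].C/[CH:4]=[CH:8]/CO>>C=CC[N:2]1[CH2:1][C@H:4](C)[C@@H:8](CO)[O:3]1`

`C=CC[N+:2](=[CH2:1])[O-:3].C/[CH:4]=[CH:8]/C>>C=CC[N:2]1[CH2:1][C@@H:4](C)[C@H:8](C)[O:3]1`

One class holds both reactions shown: taken from left to right as drawn, either one is a 1,3-dipolar cycloaddition of a nitrone to an alkene.

Same in both reactions: the nitrone on the left-hand side, with an allyl group on N2, a methylene end C1 doubly bonded to N2, and O3 singly bonded to N2, with the positive charge on N2 and the negative one on O3. Beside it, in both, stands an alkene with a double bond between C4 and C8 and a methyl group on C4. The right-hand side of each is one neutral molecule, a five-membered ring running N2, C1, C4, C8, O3 and back to N2. Two bonds form, in both reactions alike: C1-C4 and O3-C8. C1-N2 drops to a single bond, and C4-C8 drops to a single bond. The formal charges on N2 and O3 are gone. The one group that is changed sits on C8, an atom whose bonds change. In the hydroxymethyl member C8 carries a hydroxymethyl group; in the methyl member it carries a methyl group. On the right-hand side that group is on C8 again, now a ring carbon bonded to O3 and C4.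

A difference of 1.0 kcal/mol or less is too close to call; above that, the lower reaction energy is the more negative or less positive one; one definition serves both members: right-hand side less left-hand side, taken between the separate, relaxed molecules of the two sides; the same structures, optimised at B3LYP-D3(BJ)/def2-SVP, are used for both kinds of energy, and the harmonic frequencies come from that level; what is compared throughout is the reaction energy at B3LYP-D3(BJ)/def2-SVP in the gas phase; a molecule's zero-point-corrected energy takes in, beside the electronic energy, the energy that its harmonic vibrations keep at absolute zero.

For the reaction energy in electronic energy the calculation returns -37.2 kcal/mol for the hydroxymethyl member and -31.8 kcal/mol for the methyl member; the hydroxymethyl member's reaction energy is the lower of the two, by 5.4 kcal/mol.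

In the zero-point-corrected energy, -32.3 kcal/mol is computed as the reaction energy of the hydroxymethyl member, -27.4 kcal/mol as that of the methyl member; the difference comes to 4.9 kcal/mol, and the lower value belongs to the hydroxymethyl member.

Subtracting the hydroxymethyl member's reaction energy from the methyl member's gives the energy of a formal exchange: the methyl member's reaction forwards, the hydroxymethyl member's backwards.

The hydroxymethyl member's reaction energy shifts by +4.9 kcal/mol between electronic energy and the zero-point-corrected energy; the methyl member's shifts by +4.4 kcal/mol: the difference goes from +5.4 kcal/mol to +4.9 kcal/mol, a change of 0.5 kcal/mol.

The count for this class covers 286 pairs built from 353 reactions: one reaction energy shifts by 4.3 kcal/mol and a pair's difference by 0.2 kcal/mol (median sizes); in eight pairs out of ten the difference changes by 0.5 kcal/mol at most; 195 pairs can be ranked in electronic energy, and in the zero-point-corrected energy the ranking is unchanged in 190, reversed in none and lost, as too close, in 5; this pair was itself counted.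

In the case of one more pair from this class, the difference in the zero-point-corrected energy can be put equal to the one in electronic energy, a rule that is off by 0.5 kcal/mol or less eight times out of ten; the lower member stays the lower in 190 of 195 pairs that can be ranked; the 0.2 kcal/mol of a difference compares with 4.3 kcal/mol for a reaction energy on its own: at least double; agreement between the two settings is counted; the accuracy of the harmonic treatment is a separate matter.

The rule, applied to this pair, misses by 0.5 kcal/mol, within the 0.5 kcal/mol allowed; the hydroxymethyl member stays the lower member, in electronic energy and in the zero-point-corrected energy.

How often such an estimate holds was counted on some computed cases of the class; for further cases it may hold less often.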